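Which bonds have to be made and broken in `CCC[C:1]#[N+:6][CH-:4]/[CH:8]=[N:7]/C>>CCC[c:1]1[n:6][cH:4][cH:8][n:7]1C`? You make one, C1-N7, and you break none. The step drawn here, read from left to right, is a ring closure of a C-imidoyl nitrile ylide to an imidazole. Walk along the open chain with me. C1 carries the propyl group and is triple-bonded to N6, which holds the formal positive charge. N6 is joined to C4, a CH carbon with the formal negative charge. C4 is singly bonded to C8, also a CH carbon, and C8 is double-bonded to N7, which carries the methyl group. What happens to the other bonds? Written with localised bonds, C1-N6 drops to a double bond, C4-C8 rises to a double bond, and C8-N7 drops to a single bond. And what is new in `CCC[c:1]1[n:6][cH:4][cH:8][n:7]1C`? A five-membered ring closed by C1-N7, with N7 now bonded to C1, C8 and the methyl group, and both formal charges gone. Barriers from the reactant at its lowest located minimum, in electronic energy, in the gas phase, on geometries optimised at B3LYP-D3(BJ)/def2-SVP. From B3LYP/def2-SVP to B3LYP-D3(BJ)/def2-SVP this step's barrier goes from 4.7 kcal/mol to 3.6 kcal/mol: by -1.1 kcal/mol. Over 77 steps of the class, computed alike, that change has a median of -1.0 kcal/mol; its middle eight tenths run from -1.4 kcal/mol to -0.4 kcal/mol: this step lies inside that span. Take what B3LYP/def2-SVP gives for the barrier of a next step computed alike, add the class's median, and the result estimates the B3LYP-D3(BJ)/def2-SVP barrier within an allowance of 0.6 kcal/mol: eight of ten or more of the steps counted came within the allowance. Taken as it is, this step's barrier at B3LYP/def2-SVP misses the one at B3LYP-D3(BJ)/def2-SVP by 1.1 kcal/mol; with the median added the sum reads 3.7 kcal/mol and misses by 0.1 kcal/mol: within the allowance. This step belongs to the 77 steps counted.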